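Student: What happens when these two ketenes meet, and how high is the barrier of the step?

Tutor: Begin with the groups at the reacting atoms, in the reaction as drawn: `CO[CH:7]=[C:4]=O.CC(C)[C:3](C)=[C:9]=O>>CO[C@H:7]1[C:4](=O)[C@@:3](C)(C(C)C)[C:9]1=O`. As drawn, from left to right, this step is a [2+2] cycloaddition of two ketenes to a cyclobutane-1,3-dione.

The left-hand ketene is `CO[CH:7]=[C:4]=O`. Its chain runs from C7 through C4 to an oxygen, with a double bond at each link. C7 carries a methoxy group, attached through its oxygen, and one hydrogen. C4 carries nothing beyond C7 and its oxygen.

The right-hand ketene is `C[C:3](=[C:9]=O)C(C)C`. Here the chain runs from C3 through C9 to an oxygen, again with a double bond at each link. C3 carries a methyl group and an isopropyl group, and it has no hydrogen. C9 carries nothing beyond C3 and its oxygen.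

Each ketene therefore brings one substituted end carbon and one central carbon bearing oxygen. Now pair them. Two bonds form between the molecules, and each joins the end carbon of one ketene to the central carbon of the other. The end carbon C7 bonds to the central carbon C9, and the C7-C9 bond forms. The end carbon C3 bonds to the central carbon C4, and C4-C3 is the other new bond. Inside the molecules, C7-C4 drops to a single bond, and C3-C9 drops to a single bond. The double bonds from C4 and C9 to their oxygens stand in the product as drawn.

The product is `CO[C@H:7]1[C:4](=O)[C@@:3](C)(C(C)C)[C:9]1=O`. What is new in it is a four-membered ring of carbon atoms, in the sequence C7, C4, C3, C9. C4 and C9 are now ketone carbons on opposite corners of that ring, C7 bears the methoxy group and the hydrogen, and C3 bears the methyl and isopropyl groups and has four carbon neighbours.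

Both barriers count from the separated molecules, at B3LYP-D3(BJ)/def2-SVP, with geometries and harmonic frequencies of that level, as ideal gases at 298.15 K and 1 atm each; in this class two molecules meet at the saddle point. Added here are the changes in zero-point energy and thermal enthalpy and the entropy term, which is minus the temperature times the change in entropy. The barrier goes from 12.2 kcal/mol in electronic energy to 26.5 kcal/mol in free energy: by +14.3 kcal/mol. By itself the entropy term is +13.9 kcal/mol: two molecules that moved freely are one unit at the saddle point, and that motion is now vibration. 99 reactions counted for the class: a median correction of +13.8 kcal/mol, four in five between +12.9 kcal/mol and +14.7 kcal/mol; here it lies inside that range. Adding 13.8 kcal/mol to the electronic barrier of each of these reactions gave the one in free energy to within 0.9 kcal/mol in at least four cases in five: the margin to keep. 12.2 kcal/mol plus 13.8 kcal/mol makes 26.0 kcal/mol; computed: 26.5 kcal/mol; the gap, 0.5 kcal/mol, lies inside the margin.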